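`Fc1ccc([N:7]=[N+:1]=[N-:3])cc1.C[C:6]#[CH:5]>>C[c:6]1[n:3][n:1][n:7](-c2ccc(F)cc2)[cH:5]1`

`Fc1ccc([N:7]=[N+:1]=[N-:3])cc1.CS[C:6]#[CH:5]>>CS[c:6]1[n:3][n:1][n:7](-c2ccc(F)cc2)[cH:5]1`

Read from left to right, both reactions drawn here are of one class: each is a 1,3-dipolar cycloaddition of an azide to an alkyne.

The single change between the two structures is the group on C6 of the alkyne: a methyl group in the methyl member, and a methylthio group, attached through its sulfur atom, in the methylthio member. The azide is the same molecule in both reactions: a benzene ring with fluorine at one position and, para to it, the chain N7, N1, N3, attached through N7, with the formal positive charge on N1 and the formal negative charge on N3. Each alkyne has a carbon-carbon triple bond, C5-C6, and its end C5 bears a hydrogen atom. In both reactions two bonds form, N7-C5 and N3-C6, and none breaks as drawn: N1 and N3 stay bonded, as do C5 and C6, each pair now inside a ring. C6 takes up a new bond, so the changed group sits directly on a reacting atom. Each product is a triazole, a five-membered ring of three nitrogen atoms and two carbon atoms. In it the fluorophenyl group stands on N7, C5 keeps its hydrogen atom, and C6 carries the methyl group in the methyl member's product and the methylthio group in the methylthio member's.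

Gaps of 1.0 kcal/mol or less are left uncalled; for either member a barrier is the height above the separated molecules; the kind of energy and the medium stay the same throughout: electronic energy, in the gas phase; both levels use one set of geometries, optimised at B3LYP-D3(BJ)/def2-SVP. At B3LYP-D3(BJ)/def2-SVP the barrier is 15.2 kcal/mol for the methyl member and 13.3 kcal/mol for the methylthio member: the methylthio member has the lower barrier, by 1.9 kcal/mol. The barriers at ωB97M-V/def2-TZVP are 20.9 kcal/mol for the methyl member and 18.7 kcal/mol for the methylthio member; the gap is 2.2 kcal/mol, and the lower barrier is the methylthio member's. The change from B3LYP-D3(BJ)/def2-SVP to ωB97M-V/def2-TZVP moves the methyl member's barrier by +5.7 kcal/mol and the methylthio member's by +5.4 kcal/mol; taken as the methylthio member's barrier less the methyl member's, the gap is -1.9 kcal/mol at B3LYP-D3(BJ)/def2-SVP and -2.2 kcal/mol at ωB97M-V/def2-TZVP, a move of 0.3 kcal/mol. With 510 pairs of 385 reactions of this class counted, a single barrier moves by a median of 6.0 kcal/mol, the gap of a pair by a median of 0.3 kcal/mol, signs left aside; eight of ten gaps stay within 0.7 kcal/mol; 267 of the pairs have a gap that is called at B3LYP-D3(BJ)/def2-SVP: at ωB97M-V/def2-TZVP the order is kept in 231 of these, turned round in 1 and too close to call in 35; this pair is among those counted. When a further pair of the class is taken up, take the gap at B3LYP-D3(BJ)/def2-SVP as the estimate of the gap at ωB97M-V/def2-TZVP, usually to within 0.7 kcal/mol; a barrier by itself moves by 6.0 kcal/mol in the median, at least twice as far as a gap (0.3 kcal/mol); the 0.7 kcal/mol comes from the spread of the gaps' moves and says nothing of the error of either level. With 0.3 kcal/mol, the move of this pair's gap lies within the allowance of 0.7 kcal/mol; the pair's order holds: the methylthio member has the lower barrier at B3LYP-D3(BJ)/def2-SVP and at ωB97M-V/def2-TZVP.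

How often such an estimate holds was counted on some computed cases of the class; for further cases it may hold less often.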